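Notes to self: groups on the reacting atoms, read off the drawing. In `C[C:4](C1CC1)=[CH2:2]`, C4 carries a methyl group and a cyclopropyl group, and C2, at the other end of the double bond, carries two hydrogens. The cyclopropyl group is a three-membered carbon ring. It hangs on C4 through one of its ring carbons, and the drawing leaves that ring intact in the product. The methyl group stays on C4 as well.

The other molecule is diazomethane, `[CH2:1]=[N+:3]=[N-:5]`. C1 carries two hydrogens and is double-bonded to N3, the central nitrogen, which has the formal plus charge. N5 is the terminal nitrogen, has the formal minus charge and carries no substituent.

Now the reaction, which is one step. The two ends of the chain C1, N3, N5 attach to the two carbons of the double bond. C1-C4 forms, joining the diazo carbon to the carbon with the methyl and cyclopropyl groups. N5-C2 forms, joining the terminal nitrogen to the methylene end. In the same step C1-N3 drops to a single bond and C4-C2 drops to a single bond. At the transition state the reacting atoms make up a ring of five atoms.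

The product is `C[C@@:4]1(C2CC2)[CH2:1][N:3]=[N:5][CH2:2]1`. It has a five-membered ring of three carbons and two nitrogens, and the two nitrogens are joined by a double bond, with no formal charges left. Going round the ring: C4, C1, N3, N5, C2, back to C4. C1 and C2 are ring methylene groups, each bonded to one nitrogen. C4 sits between them with no hydrogen on it, and both the methyl group and the cyclopropyl group end up there.

This reaction's class has a card, which rests on 55 reactions of our own computing; each is, as drawn, a 1,3-dipolar cycloaddition of a diazo compound to an alkene, and has a path that joins its two ends; all of them are computed here along the path that bonds the substituted carbon of the alkene to the carbon end of the dipole, pair a diazo compound with a 1,1-disubstituted alkene, and vary in the group on the diazo carbon and in the second group on the carbon that bears a methyl group. Energies are electronic energies at ωB97M-V/def2-TZVP//B3LYP-D3(BJ)/def2-SVP in the gas phase; a barrier counts from the separated molecules. On the card the middle eight tenths of the barriers run from 13.5 kcal/mol to 24.3 kcal/mol, around a median of 18.8 kcal/mol. With each member left out in turn, the median of the others misses its barrier by 3.3 kcal/mol on the mean and comes within two kcal/mol for 47% of them. Left out in its turn, this reaction is given 18.7 kcal/mol. The calculation gives a barrier of 19.4 kcal/mol. This barrier lies inside the span in which eight of ten of the card's barriers lie. The estimate came out 0.7 kcal/mol too low, a miss smaller than the card's mean error of 3.3 kcal/mol. At the saddle point, for C1-C4 the card's middle eight tenths run from 2.23 Å to 2.31 Å, the card's estimate is 2.27 Å, the calculated length 2.23 Å; for N5-C2 the card's middle eight tenths run from 2.04 Å to 2.27 Å, the card's estimate is 2.12 Å, the calculated length 2.28 Å. The saddle point is early, judged by how far the bond changes have come.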